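On the board you have `CC(C)(C)O[C@@:7](Oc1ccccc1)([N@@H+:1](CC[C@@H]1CCOC1)Cc1ccc(Cl)c2cccnc12)[O-:11].c1ccc[c:9]([nH:10]1)=[O:3]>>c1ccccc1O[C@@:7]([N:1](CC[C@H]1COCC1)Cc1c2ncccc2c(cc1)Cl)(OC(C)(C)C)[OH:11].c1[c:9]([OH:3])[n:10]ccc1`. The forecaster pictured the pyridone as a bridge across the substrate, giving H10 to O11 and taking H1 from N1. What would you make of that, with only the drawing in front of you? The forecaster reasoned that in the gas phase nothing would screen the neighbouring ammonium and alkoxide centres. It judged the alkoxide to be a very strong base. It thought the ammonium unusually acidic because C7 carried three electronegative oxygens. The forecaster concluded that both transfers would be well driven and that both protons would sit partly displaced in the reactants.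

How high should the barrier stand, then? The climb should come very early and should be mostly a small rearrangement of the ring of weak contacts between the partners. Zero-point loss in the transferring modes should reduce the barrier further. From those two points the forecaster inferred a figure for the barrier.

Which proton would move first, do you think? The forecaster reasoned that O11 would take H10 first, since the strongest base would meet the acidic pyridone hydrogen. It thought that losing H10 would then make the pyridone pull H1 from N1. At the saddle point, N10-H10 should be substantially stretched. N1-H1 should be stretched less, since that proton would remain mostly on nitrogen.

Now to the calculation. In kind, the step is a proton relay through 2-pyridone which converts a zwitterionic tetrahedral adduct into the neutral form. The neural network potential OrbMol v2 yielded energies and structures. Counting starts at the reactant-side minimum, in gas-phase free energy (low modes treated after Grimme, 1 atm and 298 K); in that minimum the molecules lie together as a single complex.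

How large is the barrier? The step has a 2.9 kcal/mol barrier. The blind forecast of 2.5 kcal/mol for the barrier turned out 0.4 kcal/mol too low. For the step as a whole, the calculation reports a 0.4 kcal/mol reaction energy, from start to end of the path, where the products lie together as one complex. Only one starting conformer and arrangement of the partners was followed.

Now look at the bonds to hydrogen. In the product, O11 carries the former H10 and O3 carries the former H1. There you find O11-H10 at 0.99 Å at the product end of the path and H1-O3 measuring 1.01 Å at the product end. Turn to the saddle point: H1-O3 in the transition state, 1.45 Å, is longer than O11-H10, 1.13 Å. The bond orders are Wiberg values, computed with GFN2-xTB. The same atom pairs show O11-H10 with a bond order of 0.53 at the saddle and H1-O3 with a bond order of 0.22. What of the carbon-oxygen bonds beside them? The computation returns C7-O11 with a bond order of 1.12 and O3-C9 with a bond order of 1.38.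

In the reactants, H1 is bonded to N1 and H10 to N10. Both bonds break. The saddle point shows N1-H1 with a bond order of 0.66 in the transition state and N10-H10 with a bond order of 0.33.

How far has N1-H1 stretched? The optimised structures give N1-H1 at 1.05 Å at the start of the path and N1-H1 measuring 1.12 Å at the saddle point. The forecast of 1.15 Å for N1-H1 proved 0.03 Å too long. And N10-H10? Here the computation returns an N10-H10 separation of 1.05 Å at the path's reactant end and N10-H10 measuring 1.38 Å at the transition state. The forecast of 1.30 Å for N10-H10 came out 0.08 Å too short. The potential was fitted to ωB97M-V in def2-TZVPD. To agree with DFT on similar steps, the energy of the saddle point was lowered by three tenths of a kcal/mol.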